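How does the ring in `CC(=O)c1ccc([C:1]2=[CH:8][CH2:9]N(C)[CH2:5]2)cc1` give up its two hydrogens, and what does the path of that loss look like?

Let us begin with what the drawing tells us. The ring of the reactant has five members, and one of them is a nitrogen that carries a methyl group. Going round the ring from the nitrogen, we meet C9, then C8, then C1, then C5, and C5 closes back onto the nitrogen. So C9 and C5 are the two carbons next to the nitrogen. C9 holds H9 and C5 holds H5, the hydrogens we care about. C8 and C1 are joined by the double bond of the reactant. C1 also carries a phenyl ring with an acetyl group on it, and that group stays untouched in `CC(=O)c1ccc(-c2ccn(C)c2)cc1`.

As drawn, from left to right, this step is a loss of dihydrogen from a five-membered ring (a 1,4-elimination across the ring).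

Now list what must change. H9-C9 breaks, C5-H5 breaks and H9-H5 forms, which gives the departing `[H][H]`. Inside the ring, C9-C8 rises to a double bond, C1-C5 rises to a double bond, and C8-C1 drops to a single bond.

Suppose you had only these drawings. What would you say about the route? A forecaster reasoned that H5, C5, C1, C8, C9 and H9 would make up a cyclic array of six atoms. The forecaster expected all the bond changes to develop in a single transition state, with no intermediate and one stage. It thought the cost would come from two strong carbon-hydrogen bonds having to weaken before the new bond paid back much. It expected the nitrogen lone pair and the conjugation through the aryl group to lower that cost somewhat.

The forecaster then compared the two carbons. It argued, mistakenly, that loosening C5-H5 would put density on C5 and C1 and let it spread into the aryl ring and its acetyl group; in fact density on C5 spreads to C8, not onto C1 or into the aryl ring there. By the same mistake it expected no such help for H9-C9, though it is density on C9 that can reach C1 and the aryl ring, and from these premises it concluded that C5-H5 would run ahead of H9-C9. The forecaster judged that bonds broken and formed in balance would put the transition state in a central position.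

Now we can walk along the path itself. The level is B3LYP-D3(BJ)/def2-SVP in the gas phase and the energies are given in electronic energy, unless something else is named; a barrier is counted from the minimum at the reactant end of the path. Bond orders are Wiberg bond orders in the IAO basis.

Keep your eye on three contacts: the two hydrogens facing each other, and each hydrogen with the carbon that holds it. Here is a point on the way up. At 26% of the stretch of the path in which the bonds change the electronic energy at B3LYP-D3(BJ)/def2-SVP in the gas phase is 42.5 kcal/mol above the minimum at the reactant end of the path, with H9-H5 at 1.28 Å (bond order 0.24), H9-C9 at 1.42 Å (0.62), C5-H5 at 1.39 Å (0.64).

Where along this stretch is the summit? The transition state comes at 36% of the stretch of the path in which the bonds change. Compare the two departing hydrogens there. At the transition state, H9-C9 and C5-H5 are about equally far along. The blind forecast that the transition state would be central holds: judged by how far the bond changes have come, the transition state is central.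

How high is that summit? The calculation gives a barrier in electronic energy above the minimum at the reactant end of the path at B3LYP-D3(BJ)/def2-SVP in the gas phase that comes to 45.5 kcal/mol. A second functional on the same geometries yields a barrier in electronic energy above the minimum at the reactant end of the path at ωB97M-V/def2-TZVP//B3LYP-D3(BJ)/def2-SVP in the gas phase that comes to 47.8 kcal/mol. On the height, the blind forecast of 50.0 kcal/mol for the barrier in electronic energy above the minimum at the reactant end of the path at B3LYP-D3(BJ)/def2-SVP in the gas phase came out 4.5 kcal/mol too high.

Next comes the question you should always ask about two bonds that break in one step: do they go one after the other? Take the two carbon-hydrogen bonds in turn. H9-C9 reaches half of its change at 36% of the stretch of the path in which the bonds change. Likewise, C5-H5 reaches half of its change at 37% of that stretch. As for the sequence, the blind forecast that C5-H5 would change before H9-C9 along the path does not hold: along the path H9-C9 and C5-H5 change together.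

What of the new bond between the hydrogens? H9-H5 reaches half of its change at 41% of the stretch of the path in which the bonds change. Along the path H9-C9 and H9-H5 change together, and along the path C5-H5 and H9-H5 change together.

And the shape of the whole route? The blind forecast that the path would run in one stage holds: the path has a single stage.

Now cross over the summit and look at the same three contacts once more. At 77% of the stretch of the path in which the bonds change the electronic energy at B3LYP-D3(BJ)/def2-SVP in the gas phase is 24.8 kcal/mol above the minimum at the reactant end of the path, with H9-H5 at 0.78 Å (bond order 0.87), H9-C9 at 1.95 Å (0.08), C5-H5 at 1.92 Å (0.09).

The point at 77% of that stretch is not the path's end: its energy stands 22.2 kcal/mol above the minimum at the product end of the path. The whole step comes with a 2.6 kcal/mol reaction energy in electronic energy between the minima at the two ends of the path at B3LYP-D3(BJ)/def2-SVP in the gas phase.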